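Question: which bonds change in `CC(C)(C)[C@@H:9]1[CH:8]=[CH:6][CH2:3][N:1]=[N:2]1>>CC(C)(C)/[CH:9]=[CH:8]\[CH:6]=[CH2:3].[N:1]#[N:2]`, and what stands at the reacting atoms? As drawn, from left to right, this step is a retro-Diels-Alder loss of dinitrogen from a 3,6-dihydropyridazine to a diene. Two bonds have to be broken, C9-N2 and C3-N1, and the remaining changes are changes of order among atoms already bonded. The reactant `CC(C)(C)[C@@H:9]1[CH:8]=[CH:6][CH2:3][N:1]=[N:2]1` is a six-membered ring of C9, C8, C6, C3, N1 and N2, with one double bond between N1 and N2 and another between C8 and C6. C9 is a stereocentre and bears one hydrogen and a tert-butyl group. C3 is a methylene carbon. Breaking the two carbon-nitrogen bonds splits the ring into two molecules. N1 and N2 leave as dinitrogen, `[N:1]#[N:2]`, and N1-N2 rises to a triple bond. The four ring carbons make up the open chain of the diene `[CH2:3]=[CH:6]/[CH:8]=[CH:9]\C(C)(C)C`. In that chain C9-C8 rises to a double bond, C6-C3 rises to a double bond, and C8-C6 drops to a single bond. C3 is now the methylene end of the chain, and the tert-butyl group on C9 is drawn cis to C6 across the C9-C8 double bond. The stereocentre at C9 is gone in the diene. One level serves throughout, B3LYP-D3(BJ)/def2-SVP, and the energies are electronic; every structure stays as optimised in the gas phase; a solvent model changes the energy alone; the zero of every barrier is the reactant at its lowest located minimum. This step has a barrier of 16.4 kcal/mol in the gas phase and one of 17.6 kcal/mol in a conductor-like polarizable continuum model of toluene: a change of +1.2 kcal/mol. Taking the 345 counted steps of the class together, the median of the shifts is +1.0 kcal/mol, and +0.5 kcal/mol to +1.2 kcal/mol is the span of eight in ten; this step belongs to those counted and lies at the upper edge of that span. With a further step of the class in view, the barrier in the gas phase plus 1.0 kcal/mol serves as the estimate of the one in the conductor-like model of toluene; the margin on that is 0.5 kcal/mol, the span's greatest distance from the median; the margin is as wide as the shift scatters in the class and says nothing of a model's accuracy. With this step's own numbers the rule reads 16.4 kcal/mol plus 1.0 kcal/mol, or 17.4 kcal/mol, while the conductor-like model of toluene gives 17.6 kcal/mol; the two lie 0.2 kcal/mol apart, inside the margin; had nothing been added, 1.2 kcal/mol would lie between the two.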